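Bonds to make in `CC(C)C[C:5]([C:4](C)=[O:1])=[C:9]=[O:10].[CH:8]#[CH:2]>>CC(C)C[c:5]1[c:4](C)[o:1][cH:8][cH:2][c:9]1=[O:10]`: O1-C8 and C9-C2, and as drawn no pair of atoms comes apart completely.

As drawn, from left to right, this step is a [4+2] cycloaddition of an alpha-oxoketene with an alkyne to a 4H-pyran-4-one.

Left side, two molecules. `C[C:4](=[O:1])[C:5](=[C:9]=[O:10])CC(C)C` is the alpha-oxoketene, and its reacting stretch is a chain of four atoms: O1, the carbonyl oxygen, double-bonded to C4, then C5, then C9, the ketene carbon, with C5 double-bonded to C9. The chain ends are O1 and C9, and these are the two atoms that get a new partner. C4 carries a methyl group and C5 an isobutyl group. `[CH:8]#[CH:2]` is acetylene, the smallest alkyne: C8 and C2 share a triple bond, and each carries one hydrogen.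

Right side, one molecule: `C[c:4]1[o:1][cH:8][cH:2][c:9](=[O:10])[c:5]1CC(C)C`, a ring of six atoms with O1 as its ring oxygen and O10 as the carbonyl oxygen outside the ring on C9. New bond O1-C8 ties the oxygen end of the chain to one alkyne carbon; new bond C9-C2 ties the ketene carbon to the other.

Redrawing the bonds inside the ring: O1-C4 drops to a single bond, C4-C5 rises to a double bond, C5-C9 drops to a single bond, and C8-C2 drops from a triple bond to a double bond.

The class is one in which two molecules become one; for both reaction energies the reactant side's energy is taken off the product side's: a difference between the separate, relaxed molecules of the two sides; a single level serves throughout, B3LYP-D3(BJ)/def2-SVP in the gas phase, for geometries and harmonic frequencies too. This step has an electronic reaction energy of -65.8 kcal/mol; with zero-point energy it stands at -59.6 kcal/mol: a correction of +6.2 kcal/mol. Every vibration keeps some energy even at absolute zero, its zero-point energy; two molecules end as one, so free motion has turned into further vibrations, and the product side holds more zero-point energy. For the 22,029 computed steps of whatever class in which two molecules become one, the largest with 28 non-hydrogen atoms, around a median of +4.5 kcal/mol, four in five of the corrections lie from +3.4 kcal/mol to +5.6 kcal/mol; for a similar step of a class not counted here: add 4.5 kcal/mol to its electronic reaction energy; margin 1.1 kcal/mol. That count is mostly of cycloadditions, though, and a whole class of any kind can lie outside its margin. Within the class, over 277 counted steps, the correction has its median at +5.6 kcal/mol; +5.1 kcal/mol to +6.2 kcal/mol holds four of five; this step's own correction lies at the upper end of that range. With the class known, add 5.6 kcal/mol to a further step's electronic reaction energy to get the one with zero-point energy, with a margin of 0.6 kcal/mol, that range's farthest reach from its median; both margins are on the correction between the two kinds of energy, neither on the level's own error. For this step the count of molecules alone leads to -61.3 kcal/mol, the calculation to -59.6 kcal/mol: a gap of 1.7 kcal/mol, outside the count's margin of 1.1 kcal/mol. By the class's rule the estimate is -65.8 kcal/mol plus 5.6 kcal/mol, or -60.2 kcal/mol: a gap of 0.6 kcal/mol to the computed -59.6 kcal/mol, inside that rule's margin of 0.6 kcal/mol; of the two the class's rule lands nearer.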